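`O=[N+]([O-])c1ccc([C:1]#[N+:6][O-:3])cc1.C[C:5]1=[CH:9]C1`

Student: When these two molecules join, where on the path does the top of the climb lie, and what do the two new bonds look like there?

Tutor: Start with the ring of five atoms in which everything happens: C1, N6 and O3 from one molecule, C5 and C9 from the other. The three-atom partner is `O=[N+]([O-])c1ccc([C:1]#[N+:6][O-:3])cc1`. In it C1 hangs on the benzene ring that carries the nitro group at the opposite position, C1 is drawn with a triple bond to N6, N6 carries a formal positive charge, and O3 a formal negative one. The two-atom partner is `C[C:5]1=[CH:9]C1`, a ring of three carbons in which C5 carries the methyl group and C9 carries a hydrogen, with a double bond drawn between them.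

Now read the product, `C[C@@:5]12C[C@@H:9]1[C:1](c1ccc([N+](=O)[O-])cc1)=[N:6][O:3]2`. C1-C9 forms and O3-C5 forms. The bond C1-N6 drops to a double bond, and C9-C5 drops to a single bond. The small carbon ring stays in place, so the product has it joined to the new ring along the C9-C5 edge. The methyl-bearing carbon ends up on oxygen, and the hydrogen-bearing carbon ends up on C1.

That leaves questions which the drawings cannot answer. Where on the path is the energy at its top? How long are C1-C9 and O3-C5 there, and what are their bond orders? Does the path pass through any resting place between the two ends? And how high is the climb?

Two conventions come in here, each said once. For the energies, the level is B3LYP-D3(BJ)/def2-SVP in the gas phase and the energies are given in electronic energy, unless something else is named; a barrier is counted from the complex of the two partners. For the bonding, by bond order is meant the Wiberg bond order in the IAO basis, by charge the IAO charge.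

On the resting place, the calculation finds that the path has a single stage. Walk along it from the reactant end and keep your eye on the two gaps, carbon to carbon and oxygen to carbon. The place to stop is the top of the energy curve: at 21% of the stretch of the path in which the bonds change the electronic energy at B3LYP-D3(BJ)/def2-SVP in the gas phase is 11.5 kcal/mol above the complex of the two partners, with C1-C9 at 2.29 Å (bond order 0.23), O3-C5 at 2.49 Å (0.14). As for its location, judged by how far the bond changes have come, the transition state is early.

Past the top, look at the same two distances again at the middle of the stretch: at 50% of the stretch of the path in which the bonds change the electronic energy at B3LYP-D3(BJ)/def2-SVP in the gas phase is 3.2 kcal/mol below the complex of the two partners, with C1-C9 at 1.89 Å (bond order 0.71), O3-C5 at 2.21 Å (0.44). If you want a marker for each bond by itself, C1-C9 reaches half of its change at 38% of the stretch of the path in which the bonds change, and O3-C5 reaches half of its change at 53% of that stretch.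

What remains is the height. The path itself has a barrier of 11.5 kcal/mol in electronic energy above the complex of the two partners at B3LYP-D3(BJ)/def2-SVP in the gas phase. Energies taken again on the same geometries yield a barrier of 13.9 kcal/mol in electronic energy above the complex of the two partners at ωB97M-V/def2-TZVP//B3LYP-D3(BJ)/def2-SVP in the gas phase.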